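I begin with what the forecaster had in hand. It had the two structures and the list of bonds that change. It had no energy, no length, no bond order and no charge from the calculation. Here is the step as it saw it: `CO[C@@H:1]([CH:9]=[CH2:3])[CH2:4][C:8](c1ccccc1)=[CH2:6]>>CO/[CH:1]=[CH:9]\[CH2:3][CH2:6][C:8](c1ccccc1)=[CH2:4]`. The step drawn here, read from left to right, is a Cope rearrangement.

I read the left side. C1 carries the methoxy group. C1 is bonded to C9, and C9 is double-bonded to the methylene end C3. C1 is also bonded to C4, a methylene carbon. C4 is bonded to C8, which bears the phenyl group and is double-bonded to the methylene end C6. I count along the chain: C3, C9, C1, C4, C8, C6. That makes six atoms, and they are the ring of the transition state.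

Now the changes. C1-C4 breaks. C3-C6 forms. C9-C1 rises to a double bond, and C4-C8 rises to a double bond. C3-C9 drops to a single bond, and C8-C6 drops to a single bond. On the right, the methoxy group sits on a double bond, and the phenyl group sits on C8 as before.

What could the forecaster make of this? The forecaster judged that both substituents should lower the barrier. It reasoned that the methoxy group on C1 would act as a strong donor. It reasoned that this donor would stabilise the partial radical or cationic character developing at C1. The forecaster thought that the phenyl group on C8 would stabilise the delocalised array by conjugation. It reasoned that the two effects would partly cancel in geometry and would add in energy. The forecaster argued that the product would gain conjugation and that the transition state need not be late. The forecaster concluded that the barrier should stay well below that of a plain hexadiene. It expected a central transition state, with a definite length for each of C1-C4 and C3-C6.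

Now I go to the calculation, one question at a time. I take C1-C4 now. Along the path I find a C1-C4 distance of 1.55 Å at the reactant end of the path and a C1-C4 distance of 2.08 Å at the transition state. The forecast of 2.10 Å for C1-C4 was 0.02 Å too long, which counts as a hit.

Next is C3-C6, the new bond. The optimised saddle point has a C3-C6 distance of 2.15 Å. The forecast of 2.20 Å for C3-C6 was 0.05 Å too long, which counts as a hit. At the close of the step, the calculation has a C3-C6 distance of 1.54 Å at the product end of the path. I set the two distances at the saddle point side by side. C3-C6 at the transition state, 2.15 Å, is longer than C1-C4, 2.08 Å.

Lengths alone leave a question open: how far has each bond come? Bond orders are Wiberg bond orders in the IAO basis and charges are IAO charges, at B3LYP-D3(BJ)/def2-SVP. The saddle point carries a bond order of 0.43 for C3-C6 at the transition state and a bond order of 0.47 for C1-C4. I walk on around the ring. The atoms C1, C9 and C3 carry a bond order of 1.33 for C9-C1 and a bond order of 1.49 for C3-C9. The atoms C4, C8 and C6 carry a bond order of 1.35 for C4-C8 and a bond order of 1.43 for C8-C6. C3-C6 has made 43% of its change in bond order. C1-C4 has made 51% of its change in bond order. The two forming and breaking bonds have made 47% of their change in bond order on average. The blind forecast that the transition state would be central holds: the transition state is central. The path runs in one stage.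

Energy is what remains. Barriers are counted from the reactant at its lowest located minimum; unless something else is named they are given in electronic energy, in the gas phase, at ωB97M-V/def2-TZVP//B3LYP-D3(BJ)/def2-SVP. I take the two ends of the step. Between them the calculation has a -2.0 kcal/mol reaction energy in electronic energy between the separate, relaxed molecules of the two sides at ωB97M-V/def2-TZVP//B3LYP-D3(BJ)/def2-SVP in the gas phase.

I check the medium next. Going from the gas phase to the SMD (solvation model based on density) continuum model of toluene at B3LYP-D3(BJ)/def2-SVP, in electronic energy, moves the barrier, counted from the reactant at its lowest located minimum, by 0.1 kcal/mol, which counts as about the same. Going from the gas phase to the SMD (solvation model based on density) continuum model of acetonitrile at B3LYP-D3(BJ)/def2-SVP, in electronic energy, moves the barrier, counted from the reactant at its lowest located minimum, by 0.5 kcal/mol, which counts as about the same.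

Now the climb itself, across the methods. Keeping the structures of the saddle point and of the minima on both sides as B3LYP-D3(BJ)/def2-SVP gave them, the barrier in electronic energy above the reactant at its lowest located minimum in the gas phase is 29.3 kcal/mol at B3LYP-D3(BJ)/def2-SVP, 30.6 kcal/mol at B3LYP-D3(BJ)/def2-TZVP, 34.0 kcal/mol at M06-2X/6-311+G(d,p), 36.9 kcal/mol at ωB97X-D/def2-TZVP and 36.8 kcal/mol at ωB97M-V/def2-TZVP. The blind forecast of 26.0 kcal/mol for the barrier in electronic energy above the reactant at its lowest located minimum at ωB97M-V/def2-TZVP//B3LYP-D3(BJ)/def2-SVP in the gas phase was 10.8 kcal/mol too low.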